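`C[Se@@:4]([CH2:7][C:5](c1ccc(F)cc1)=[CH2:6])=[O:3]>>C[Se:4][O:3][CH2:6][C:5](c1ccc(F)cc1)=[CH2:7]`

`C[Se@@:4]([CH2:7][C:5](c1ncco1)=[CH2:6])=[O:3]>>C[Se:4][O:3][CH2:6][C:5](c1ncco1)=[CH2:7]`

The pair shown is made of two reactions of a single class: each time, from left to right as drawn, a [2,3]-sigmatropic rearrangement of an allylic sulfoxide or selenoxide (the Mislow-Evans type).

The 4-fluorophenyl member and the oxazol-2-yl member share one frame on the left-hand side: a methyl selenoxide whose selenium, Se4, carries the oxygen O3 and the methylene carbon C7, with C7 joined to C5 and C5 doubly bonded to the terminal carbon C6. On the right-hand side of each reaction, O3 links Se4 to C6, and C7 is the terminal carbon. The right-hand side has the new C6-O3 bond, and the C7-Se4 bond is gone. As drawn, Se4-O3 drops to a single bond, C6-C5 drops to a single bond, and C5-C7 rises to a double bond. The one group that is changed stands on C5 on both sides: the 4-fluorophenyl member has a 4-fluorophenyl ring there, attached through the ring carbon opposite fluorine, and the oxazol-2-yl member has an oxazol-2-yl ring, attached through the ring carbon between nitrogen and oxygen. C5 is an atom of C5-C7 and C6-C5, and it is next to C6 and C7, where the carbon-oxygen bond forms and the carbon-selenium bond breaks. Se4 and O3 lie further off.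

Only the medium changes; the reaction energies stay electronic and at B3LYP-D3(BJ)/def2-SVP; reaction energies are ranked with their signs, the more negative being the lower, and not ranked at 1.0 kcal/mol or less apart; the structures of reactants and products were optimised once, in the gas phase, and both media use them; both reaction energies are defined alike: the difference between the reactant and the product, each at its lowest located minimum, with the left-hand side subtracted. The reaction energies in the gas phase are -18.9 kcal/mol (the 4-fluorophenyl member) and -16.6 kcal/mol (the oxazol-2-yl member); the two differ by 2.3 kcal/mol, with the 4-fluorophenyl member the lower. In a conductor-like polarizable continuum model of toluene the 4-fluorophenyl member shows a reaction energy of -16.4 kcal/mol, the oxazol-2-yl member one of -14.3 kcal/mol, so that the 4-fluorophenyl member lies 2.1 kcal/mol lower. Run the oxazol-2-yl member's reaction forwards and the 4-fluorophenyl member's backwards, on paper: the energy of that exchange is the oxazol-2-yl member's reaction energy less the 4-fluorophenyl member's. Putting the conductor-like model of toluene in place of the gas phase shifts the 4-fluorophenyl member's reaction energy by +2.5 kcal/mol and the oxazol-2-yl member's by +2.3 kcal/mol; with its sign, the difference is +2.3 kcal/mol before and +2.1 kcal/mol after the change, 0.2 kcal/mol apart. The count for this class covers 66 pairs built from 59 reactions: a pair's difference changes by a median of 0.2 kcal/mol, against 2.4 kcal/mol for a reaction energy alone, both as sizes; in eight pairs out of ten the change is 0.5 kcal/mol or less; a lower member is named in the gas phase in 39 pairs; in the conductor-like model of toluene that member stays lower in 29, gives way in none, and the call is too close in 10; this pair was itself counted for the class. For a pair of the class that was not counted, carry the difference in the gas phase over unchanged; eight times out of ten the difference in the conductor-like model of toluene lies within 0.5 kcal/mol of that; the ranking is kept in 29 of 39 ranked pairs; one reaction energy alone shifts by 2.4 kcal/mol in the median, at least double the 0.2 kcal/mol of a difference; whether the continuum model is right in itself, these counts do not say. Carried over unchanged, this pair's difference would be off by 0.2 kcal/mol, within the 0.5 kcal/mol allowed; and the 4-fluorophenyl member keeps the lower reaction energy from the gas phase to the conductor-like model of toluene.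

How often such an estimate holds was counted on some computed cases of the class; for further cases it may hold less often.

The gas-phase reaction energies are better taken from ωB97M-V/def2-TZVP, which on the same geometries gives -14.8 kcal/mol for the 4-fluorophenyl member and -12.0 kcal/mol for the oxazol-2-yl member.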